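A forecaster approaching this case can see the two structures, the bonds that change, the level and the medium, and it can see no number of the calculation. The reaction as drawn is `c1cc(C[N:8]2CCCC2)co1.N#C[CH2:1][Br:6]>>N#C[CH2:1][N+:8]1(Cc2ccoc2)CCCC1.[Br-:6]`. The step drawn here, read from left to right, is a Menshutkin reaction (an amine with an alkyl halide). Partner A is `c1cc(C[N:8]2CCCC2)co1`, which bears N8, and partner B is `N#C[CH2:1][Br:6]`, which bears C1 and Br6. Partner A has a saturated five-membered ring, and a methylene links that ring to a furan. In partner B, C1 is a methylene carbon that carries the cyano group and bromine. N8-C1 forms and C1-Br6 breaks, so N8 ends with a formal positive charge and bromine leaves as bromide.

From these structures the forecaster reasoned that the cyano group would make C1 more electrophilic. It expected this group to lower the barrier relative to a simple primary bromide. Bromide should be a good leaving group, with a long and weak bond to carbon. The forecaster judged the tertiary nitrogen a reasonably strong nucleophile. The substituent bearing the furan should slow the attack slightly. The forecaster argued that charge separation would grow along the path and that the polar continuum would stabilise the transition state relative to the neutral complex. The forecaster inferred a figure for the barrier from these effects. It pictured a stretched carbon-bromine bond at the transition state, and it expected a nitrogen-carbon bond that had not yet reached its final length. The forecaster concluded that the transition state would be central.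

The calculation can now be taken item by item, beginning with the orbitals of the separate molecules. Between the two partners, the gap from the HOMO of partner A to the LUMO of partner B at B3LYP-D3(BJ)/ma-def2-SVP (with p functions on hydrogen), 4.3 eV, is smaller than the gap from the HOMO of partner B to the LUMO of partner A at B3LYP-D3(BJ)/ma-def2-SVP (with p functions on hydrogen), 8.1 eV. The reaction coordinate comes next. The path has a single stage. Its saddle point has a single imaginary frequency of 438i cm-1. N8-C1 makes up 54% of the stretching of the two forming and breaking bonds in the imaginary mode, and C1-Br6 makes up 46% of the stretching of the two forming and breaking bonds in the imaginary mode.

The height of this saddle point is the next question. What follows is electronic energy at ωB97M-V/def2-TZVP on geometries from B3LYP-D3(BJ)/ma-def2-SVP (with p functions on hydrogen) in a conductor-like polarizable continuum model of acetonitrile wherever nothing else is named, with each barrier counted from the complex of the two partners; the geometries were optimised in that medium too. The calculation puts the climb at a 14.2 kcal/mol barrier in electronic energy above the complex of the two partners at ωB97M-V/def2-TZVP//B3LYP-D3(BJ)/ma-def2-SVP (with p functions on hydrogen) in a conductor-like polarizable continuum model of acetonitrile. The blind forecast of 15.0 kcal/mol for the barrier in electronic energy above the complex of the two partners at ωB97M-V/def2-TZVP//B3LYP-D3(BJ)/ma-def2-SVP (with p functions on hydrogen) in a conductor-like polarizable continuum model of acetonitrile came out 0.8 kcal/mol too high, which counts as a hit. For the step as a whole, the computed value is a -25.7 kcal/mol reaction energy in electronic energy between the minima at the two ends of the path at ωB97M-V/def2-TZVP//B3LYP-D3(BJ)/ma-def2-SVP (with p functions on hydrogen) in a conductor-like polarizable continuum model of acetonitrile.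

The geometry of the saddle point can then be read one bond at a time. The path starts with C1-Br6 measuring 1.99 Å at the reactant end of the path and passes through C1-Br6 measuring 2.37 Å at the transition state. The forecast of 2.45 Å for C1-Br6 came out 0.08 Å too long, which counts as a hit. The optimised structure of the saddle point also has N8-C1 measuring 2.24 Å. The forecast of 2.10 Å for N8-C1 came out 0.14 Å too short, which counts as a hit. The far end of the path has N8-C1 measuring 1.50 Å at the product end of the path. The three reacting atoms are arranged with an angle N8-C1-Br6 of 173° at the transition state.

The electronic description of the same structure remains. Bond orders are Wiberg bond orders in the IAO basis and charges are IAO charges, at B3LYP-D3(BJ)/ma-def2-SVP (with p functions on hydrogen). Across the pair, partner A has given up 0.33 e of charge at the transition state, and partner B has taken up 0.33 e of charge at the transition state. The saddle point carries an N8-C1 bond order of 0.29 at the transition state and a C1-Br6 bond order of 0.54. N8-C1 has made 29% of its change in bond order, and C1-Br6 has made 43% of its change in bond order. The two forming and breaking bonds have made 36% of their change in bond order on average. Concerning the position of this saddle point on the path, the blind forecast that the transition state would be central does not hold: this is an early transition state.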